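A: How high is the barrier for this step?

B: Start with the drawing: `[Rh+2:2]<-1<-2<-3<-4(<-[n:3]5c(-c6nccc[cH:1]6)nnc6CC[C@H](C)c65)(<-[cH]5[cH]1[cH]2[cH]3[cH-]54)[O:5]C(C)=[O:4]>>[Rh+2:2]<-1<-2<-3<-45(<-[n:3]6c7c(nnc6-c6[c:1]5cccn6)CC[C@@H]7C)(<-[O:5]=C([OH:4])C)<-[cH]5[cH]4[cH-]3[cH]1[cH]25`. Arrows mark atoms through which ligands lend electrons to the metal, and neighbouring carbons with arrows are held side-on as one unit. The step is a metalation of an aromatic carbon by rhodium, with the proton passed to a bound carboxylate. As drawn, Rh2-C1 and H1-O4 form, and C1-H1 breaks. The origin of both geometries and energies is a neural network potential, OrbMol v2.

A: What sits on the metal?

B: In the starting complex Rh2 bears cyclopentadienyl and acetate, and N3 completes the set. The acetate reaches Rh2 through O5, with O4 free. N3 sits in a six-membered ring of carbon and nitrogen, fused to a five-membered carbon ring that carries a methyl group. A pyridine ring hangs on the carbon beside N3, and C1 is the pyridine carbon next to that link. The drawing leaves it out, but at the start C1 is in contact with Rh2. The complex holds a single positive charge, and the counterion was left out. The barrier is counted from the form with one free carboxylate arm, not from the chelate. After the step, Rh2, N3 and C1 share a five-membered chelate ring, and O5 stays on Rh2 as the carbonyl oxygen of acetic acid.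

A: Take the forecast first. It saw a note on the starting form, the drawing and the kind of step, and no number.

B: The forecaster took O4 as free to act as an internal base. It reasoned that closing the bond from Rh2 to C1 made a five-membered chelate and forced the pyridine nearly coplanar with the ring of N3, while the contact at C1 had already paid part of the cost of approach. It judged that the bare cyclopentadienyl ring, without methyl groups, left the cationic metal fairly electrophilic, and that the pyridine made the hydrogen on C1 relatively acidic, which favoured a concerted six-membered transfer to O4. Against this it set the methyl-bearing stereocentre beside N3, which it thought added some strain as the chelate tightened, and it settled on a moderate barrier. It weighed the loss of a strong metal-oxygen bond to anionic acetate against the new metal-aryl bond, the chelate gain and the acid held through its carbonyl oxygen, and it placed the step near thermoneutral and a little uphill. It pictured a fairly central saddle, with the bond from Rh2 to C1 almost formed and the hydrogen roughly midway but still nearer carbon.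

A: What did the calculation find?

B: OrbMol v2 aims to copy ωB97M-V/def2-TZVPD; a small network trained at that level on like steps corrected the electronic energies. Zero-point energy is left out of the electronic energies, and a hydrogen moves in this step. Gas-phase electronic energy is meant, measured from the starting form. This step has a 6.0 kcal/mol barrier. A single starting conformer lies behind the barrier. The guess for the barrier, 13.0 kcal/mol, ended up 7.0 kcal/mol too high. Counted from the start, the final form is 15.4 kcal/mol lower. That final form faces 21.4 kcal/mol for the reverse step. On the end minus the start the forecaster offered 1.0 kcal/mol, which is 16.4 kcal/mol too high.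

A: And the geometry?

B: Rh2-C1 is 2.52 Å before the step, 2.21 Å at the saddle and 2.03 Å after the step. On Rh2-C1 at the saddle the forecaster offered 2.18 Å, which is 0.03 Å too short. Before the step C1-H1 is 1.08 Å, at the saddle point 1.26 Å. For C1-H1 at the transition state the guess was 1.33 Å, 0.07 Å too long. At the saddle point H1-O4 is 1.41 Å, after the step 0.98 Å. The angle C1-H1-O4 is 167° at the transition state. At the transition state Rh2-O5 measures 2.06 Å; it is 2.02 Å before the step and 2.14 Å after the step. Rh2-N3 measures 2.10 Å at the transition state, against 2.09 Å before the step and 2.09 Å after the step. The angle O5-Rh2-C1 is 100° in the transition structure. At the transition state the angle N3-Rh2-C1 is 78°, after the step 79°.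

A: The other steps of the cycle were left out.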